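`CC(C)[C:5]#[N+:3][O-:1].Fc1cc(F)cc([C:8]#[N:6])c1`

What does exchanging the group on C8 of the nitrile do to the barrier and to the transition state of its ring closure with a nitrile oxide?

The single change is that group. The 3,5-difluorophenyl member has a benzene ring with two fluorines bonded directly to C8, in `Fc1cc(F)cc([C:8]#[N:6])c1`; the methoxymethyl member has a methylene carbon there, carrying a methoxy group, in `COC[C:8]#[N:6]`. The partner is the same in both, the nitrile oxide `CC(C)[C:5]#[N+:3][O-:1]`, with its isopropyl group on C5 and its oxygen O1 on N3. Drawn in full, the two reactions are `CC(C)[C:5]#[N+:3][O-:1].Fc1cc(F)cc([C:8]#[N:6])c1>>CC(C)[c:5]1[n:3][o:1][c:8](-c2cc(F)cc(F)c2)[n:6]1` and `CC(C)[C:5]#[N+:3][O-:1].COC[C:8]#[N:6]>>COC[c:8]1[o:1][n:3][c:5](C(C)C)[n:6]1`.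

Two bonds form: O1-C8 and C5-N6. The atoms O1, N3, C5, N6 and C8 end up in one ring of five atoms, and the triple bonds C5-N3 and N6-C8 of the starting molecules turn into bonds of that ring. The varied group sits directly on C8, an atom that gains a bond. N6, its neighbour, gains the other new bond, and C5 is joined to C8 through N6 in the product.

The open questions are these. What happens to the barrier when the group on C8 is exchanged? Does O1-C8, the bond at the carbon that carries the group, stand at a different stage in the two transition states? And C5-N6, one atom removed from that carbon?

Start with the barrier. Unless something else is named, an energy here is an electronic energy at ωB97M-V/def2-TZVP on geometries from B3LYP-D3(BJ)/def2-SVP in the gas phase and a barrier is counted from the separated molecules. The calculation shows that going from the 3,5-difluorophenyl member to the methoxymethyl member lowers the barrier in electronic energy above the separated molecules at ωB97M-V/def2-TZVP//B3LYP-D3(BJ)/def2-SVP in the gas phase by 1.3 kcal/mol, from 11.2 kcal/mol to 9.9 kcal/mol.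

Now the two transition states, each taken on its own terms. By bond order is meant the Wiberg bond order in the IAO basis, by charge the IAO charge, at B3LYP-D3(BJ)/def2-SVP. Where on the path does each saddle point stand? The transition state is early in both members. Then the bond at C8: how much of its change has O1-C8 made in each member, and how much has C5-N6 made, the other new bond? What charges do C5, O1, N6 and C8, the atoms of these two bonds, carry? The two members are about the same in the share of its change in bond order that C5-N6 has made, the share of its change in bond order that O1-C8 has made, the charge on C5, the charge on O1, the charge on N6 and the charge on C8, all at the transition state.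

The remaining question is where the step ends, once both new bonds stand complete in the ring. For the finished rings, the reaction energy in electronic energy between the separate, relaxed molecules of the two sides at ωB97M-V/def2-TZVP//B3LYP-D3(BJ)/def2-SVP in the gas phase for the methoxymethyl member, -59.9 kcal/mol, is higher than that for the 3,5-difluorophenyl member, -62.7 kcal/mol.

How far does the difference in barrier hang on the method used for the energies? In the calculation, the barrier in electronic energy above the separated molecules at B3LYP-D3(BJ)/def2-SVP in the gas phase for the 3,5-difluorophenyl member, 7.9 kcal/mol, and that for the methoxymethyl member, 6.9 kcal/mol, are about the same.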